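The question is how high the barrier of `O=[S@:8]1[O:9][CH2:1][CH:2]=[CH:3][C@@H:4]1c1ccco1>>O=[S:8]=[O:9].c1coc(/[CH:4]=[CH:3]/[CH:2]=[CH2:1])c1` stands and how its transition state looks. The forecaster could see the structures, the bonds that change, the level and the medium, and it could see no number of the calculation. As drawn, from left to right, this step is a retro-hetero-Diels-Alder loss of sulfur dioxide from a sultine to a diene.

The ring of the reactant holds six atoms: S8, O9, C1, C2, C3 and C4. The furyl group stands on C4, and C1 is a methylene end. C4-S8 and C1-O9 break. C3-C2 drops to a single bond, C4-C3 and C2-C1 rise to double bonds, and O9-S8 rises to a double bond.

The forecaster reasoned that C4 would pick up allylic character as C4-S8 stretched, and that the furyl ring would spread this character further. It judged the carbon-sulfur bond to be long and weak by nature. From the structures one would then expect C4-S8 to be stretched far beyond its resting length at the transition state, while C1-O9 at the unsubstituted C1 should stretch appreciably but less. The forecaster reasoned that a conjugated diene and a very stable small molecule as products would put the transition state neither very early nor late, and it concluded that the position would be central. The forecaster argued that the conjugating furyl group at the breaking bond would lower the barrier.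

Now to the calculation, bond by bond. The optimised ring has C4-S8 at 1.97 Å at the reactant end of the path, and the saddle structure has C4-S8 at 2.49 Å at the transition state. The forecast of 2.45 Å for C4-S8 is 0.04 Å shorter than the calculated value and counts as a hit. For the carbon-oxygen bond, the optimised ring has C1-O9 at 1.45 Å at the reactant end of the path, and the saddle structure has C1-O9 at 1.85 Å at the transition state. The forecast of 2.05 Å for C1-O9 is 0.20 Å longer than the calculated value.

Next comes the energy. Barriers are counted from the reactant at its lowest located minimum; unless something else is named they are given in electronic energy, in the gas phase, at ωB97M-V/def2-TZVP//B3LYP-D3(BJ)/def2-SVP. Between the two sides of the step stands a reaction energy in electronic energy between the separate, relaxed molecules of the two sides at ωB97M-V/def2-TZVP//B3LYP-D3(BJ)/def2-SVP in the gas phase that comes to 4.2 kcal/mol. The step itself has a 24.9 kcal/mol barrier in electronic energy above the reactant at its lowest located minimum at ωB97M-V/def2-TZVP//B3LYP-D3(BJ)/def2-SVP in the gas phase. The blind forecast of 23.0 kcal/mol for the barrier in electronic energy above the reactant at its lowest located minimum at ωB97M-V/def2-TZVP//B3LYP-D3(BJ)/def2-SVP in the gas phase lies 1.9 kcal/mol under the calculated value and counts as a hit.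

What remains is the look of the transition state. The path runs in one stage. By bond order is meant the Wiberg bond order in the IAO basis, by charge the IAO charge, at B3LYP-D3(BJ)/def2-SVP. The two breaking bonds show a bond order of 0.30 for C4-S8 at the transition state and a bond order of 0.49 for C1-O9. The other ring bonds stand at a bond order of 1.36 for C4-C3, a bond order of 1.33 for C2-C1 and a bond order of 1.09 for O9-S8. The ring double bond as drawn has a bond order of 1.47 for C3-C2. C4-S8 stands at 61% of its change in bond order, and C1-O9 stands at 47% of its change in bond order. On average the two breaking bonds stand at 54% of their change in bond order. The blind forecast that the transition state would be central holds: the saddle point is central.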